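Which bonds change when these two molecules meet, and how hard is the step?

Let us begin with the drawing: `C[C:5]#[N+:9][S-:4].C/[CH:1]=[N:2]/c1ccc([N+](=O)[O-])cc1>>C[C:5]1=[N:9][S:4][C@H:1](C)[N:2]1c1ccc([N+](=O)[O-])cc1`. A methyl group sits on C5, and N9 links C5 to S4 with no substituent of its own. C1 carries a second methyl group and one hydrogen, and N2 carries a benzene ring that bears a nitro group. Partner A is `C[C:5]#[N+:9][S-:4]`, which bears S4, C5 and N9, and partner B is `C/[CH:1]=[N:2]/c1ccc([N+](=O)[O-])cc1`, which bears C1 and N2. As drawn, from left to right, this step is a 1,3-dipolar cycloaddition of a nitrile sulfide to an imine.

Now compare the two sides. C5-N2 forms and S4-C1 forms. N2-C1 drops to a single bond, and C5-N9 drops to a double bond. The product as drawn holds a five-membered ring. That leaves three questions to keep in mind. Do the two new bonds grow at one pace, or does one run ahead? Where between the two ends does the saddle point lie? And what does the step cost?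

Take the geometry: the optimised saddle point has 2.03 Å for C5-N2 and 2.64 Å for S4-C1 at the transition state. Compare the other end of the path, with C5-N2 at 1.41 Å at the product end of the path and S4-C1 at 1.86 Å. To follow each bond we need a convention: the charges are IAO charges and the bond orders are of Wiberg's kind, in the IAO basis, at B3LYP-D3(BJ)/def2-SVP. How far has each new bond come? C5-N2 stands at 30% of its change in bond order at the transition state, and S4-C1 stands at 30% of its change in bond order. S4-C1 and C5-N2 are about equally far along at the transition state, with a synchronicity of 0.99 at the transition state. The bonds that are giving way stand at a bond order of 2.20 for C5-N9 at the transition state and a bond order of 1.56 for N2-C1. This is an early transition state.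

Energies come next, and here is their footing: the level is ωB97M-V/def2-TZVP//B3LYP-D3(BJ)/def2-SVP in the gas phase, the energies are given in electronic energy and a barrier is counted from the complex of the two partners, unless something else is named. Which pairing of frontier orbitals lies closer in energy? The gap from the HOMO of partner B to the LUMO of partner A at B3LYP-D3(BJ)/def2-SVP, 6.7 eV, is larger than the gap from the HOMO of partner A to the LUMO of partner B at B3LYP-D3(BJ)/def2-SVP, 3.3 eV. What does it take to bend each partner into shape? The electronic distortion energy of partner A at B3LYP-D3(BJ)/def2-SVP in the gas phase, 18.3 kcal/mol, is larger than that of partner B, 4.4 kcal/mol. Once bent, the partners meet with an electronic interaction energy of -24.5 kcal/mol between the two distorted partners at the transition state at B3LYP-D3(BJ)/def2-SVP in the gas phase.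

How high, then, is the barrier? The climb comes out as a barrier of 12.9 kcal/mol in electronic energy above the complex of the two partners at ωB97M-V/def2-TZVP//B3LYP-D3(BJ)/def2-SVP in the gas phase. And where does the step end? The path closes with a reaction energy of -32.3 kcal/mol in electronic energy between the minima at the two ends of the path at ωB97M-V/def2-TZVP//B3LYP-D3(BJ)/def2-SVP in the gas phase.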